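The forecaster pictured one conjugated chain of five atoms on seeing `C1CC([C:8]([CH:4]=[CH2:6])=[N+:5]=[N-:9])C1>>C1CC([C:8]2=[CH:4][CH2:6][N:9]=[N:5]2)C1`. That chain would run from C6 through C4, C8 and N5 to N9, and its two ends would have to meet.

What does the drawing itself settle? C6 is the methylene end of the vinyl group, N9 is the terminal nitrogen of the diazo group, and the cyclobutyl group sits on C8. Joining C6 to N9 closes a five-membered ring made of C8, C4, C6, N9 and N5, so C6-N9 is the one bond that forms. C4-C8 rises to a double bond, and C6-C4 and C8-N5 each drop to a single bond. N5-N9 is drawn double on both sides. The four-membered ring stands unchanged on both sides.

The step drawn here, read from left to right, is a 1,5-electrocyclisation of a vinyldiazo compound to a 3H-pyrazole.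

What would have to be known to judge this step? Three things: the height of the barrier, the length of the new bond at the saddle point, and the place of that saddle point along the path.

The forecaster thought that the closure would be allowed by its orbitals in a disrotatory sense. It reasoned that the diazo group would be dipolar, with negative charge on N9, and that C6 would be able to accept it. It thought that the cyclobutyl group on C8 would donate mildly and would slightly raise the cost of disturbing the reactant. It assumed that the bare methylene end at C6 would offer no obstacle to N9. The forecaster judged that the closure should be easy. It guessed a definite figure for the barrier on these arguments.

The forecaster reasoned that the two ends would still stand apart at the transition state, because the conjugated system would have to bend into a ring-like shape beforehand. It guessed a length for the new bond from its final value. It expected the conjugated system to be only partly reorganised at that point and the ring to be not yet compact. The forecaster concluded that the transition state would be central.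

Is there a single saddle point to speak of at all? The optimised structure has a single imaginary frequency of 522i cm-1. The path runs in one stage.

How far apart are the two ends there? The yardstick is the finished ring, with C6-N9 at 1.47 Å at the product end of the path. The saddle point itself has C6-N9 at 2.22 Å at the transition state. The forecast of 2.15 Å for C6-N9 was 0.07 Å too short, which counts as a hit.

What does a length leave open? It leaves open how much bonding stands behind it. Charges are IAO charges and bond orders are Wiberg bond orders in the IAO basis, at B3LYP-D3(BJ)/def2-SVP. The new bond carries a bond order of 0.44 for C6-N9 at the transition state, and C6-N9 has covered 38% of the way to its product bond order. Along the chain, the same structure has a bond order of 1.43 for C4-C8, a bond order of 1.45 for C6-C4 and a bond order of 2.12 for N5-N9. Where on the path does that place the saddle point? The blind forecast that the transition state would be central does not hold: the saddle point is early.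

That leaves the energies, and they need a convention. Unless something else is named, an energy here is an electronic energy at ωB97M-V/def2-TZVP on geometries from B3LYP-D3(BJ)/def2-SVP in the gas phase, and a barrier is counted from the reactant at its lowest located minimum. What do the two ends of the step look like against each other? Between them stands a reaction energy in electronic energy between the separate, relaxed molecules of the two sides at ωB97M-V/def2-TZVP//B3LYP-D3(BJ)/def2-SVP in the gas phase that comes to -15.9 kcal/mol.

How much does the height of the climb depend on its setting? Two checks are needed, the surroundings and the method. For the surroundings, going from the gas phase to the SMD (solvation model based on density) continuum model of acetonitrile at B3LYP-D3(BJ)/def2-SVP, in electronic energy, lowers the barrier, counted from the reactant at its lowest located minimum, by 1.2 kcal/mol. Next, going from the gas phase to a conductor-like polarizable continuum model of acetonitrile at B3LYP-D3(BJ)/def2-SVP, in electronic energy, moves the barrier, counted from the reactant at its lowest located minimum, by 0.5 kcal/mol, which counts as about the same. For a third check, going from the gas phase to the SMD (solvation model based on density) continuum model of toluene at B3LYP-D3(BJ)/def2-SVP, in electronic energy, moves the barrier, counted from the reactant at its lowest located minimum, by 0.9 kcal/mol, which counts as about the same. For a fourth, going from the gas phase to a conductor-like polarizable continuum model of toluene at B3LYP-D3(BJ)/def2-SVP, in electronic energy, moves the barrier, counted from the reactant at its lowest located minimum, by 0.2 kcal/mol, which counts as about the same.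

And the method? Keeping the structures of the saddle point and of the minima on both sides as B3LYP-D3(BJ)/def2-SVP gave them, the barrier in electronic energy above the reactant at its lowest located minimum in the gas phase is 25.0 kcal/mol at B3LYP-D3(BJ)/def2-SVP, 23.3 kcal/mol at B3LYP-D3(BJ)/6-31G(d), 25.0 kcal/mol at B3LYP-D3(BJ)/def2-TZVP, 27.4 kcal/mol at M06-2X/6-311+G(d,p) and 24.7 kcal/mol at ωB97M-V/def2-TZVP. The blind forecast of 17.0 kcal/mol for the barrier in electronic energy above the reactant at its lowest located minimum at ωB97M-V/def2-TZVP//B3LYP-D3(BJ)/def2-SVP in the gas phase was 7.7 kcal/mol too low.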